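Two rings stand at the ends of the reacting chain in `FC(F)(F)c1cccc([C:6]#[N+:3][N-:4][C:8](c2ccccc2)=[O:7])c1>>FC(F)(F)c1cccc(-[c:6]2[o:7][c:8](-c3ccccc3)[n:4][n:3]2)c1`: an unsubstituted phenyl ring on C8 and, on C6, a phenyl ring with a trifluoromethyl group meta to C6. The step drawn here, read from left to right, is a ring closure of an N-acyl nitrile imine to a 1,3,4-oxadiazole.

The reactant is one neutral molecule with two formal charges, plus on N3 and minus on N4. Read along the chain, the atoms run C6, N3, N4, C8, O7. C6 is triply bonded to N3 and otherwise carries its substituted phenyl ring. N3 is bonded to C6 and N4 and bears no other group. N4 is bonded to N3 and C8, with a single bond to C8 as drawn, and holds no hydrogen. C8 is the carbonyl carbon of a benzoyl group: it is double-bonded to O7 and bears the unsubstituted phenyl ring. O7 is terminal, bonded to C8 alone. One molecule stands on each side of the arrow, with the same atoms, and nothing leaves.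

The new bond is C6-O7, which joins the two ends of the chain. The C8-O7 double bond drops to a single bond. N4-C8 rises to a double bond. The triple bond C6-N3 becomes a double bond. The product carries no formal charges, and its new feature is a five-membered ring of C6, O7, C8, N4 and N3. In that ring C6 bears the substituted phenyl ring and C8 bears the unsubstituted one, with O7 bridging the two carbons.

The geometries come from B3LYP-D3(BJ)/def2-SVP; the barriers, electronic energies in the gas phase, count from the reactant at its lowest located minimum. This step's barrier reads 6.3 kcal/mol at B3LYP-D3(BJ)/def2-SVP and 6.2 kcal/mol at B3LYP-D3(BJ)/def2-TZVP, a move by -0.1 kcal/mol. The 97 steps of its class computed alike show -0.2 kcal/mol in the median for that change, eight of ten between -0.9 kcal/mol and -0.1 kcal/mol: this step lies at the upper edge of that span. A small median move, -0.2 kcal/mol: what counts on a next step of this class computed alike is the allowance, 0.7 kcal/mol around the barrier at B3LYP-D3(BJ)/def2-SVP with the median added: it held in eight of ten or more of these steps. This step's own sum, 6.1 kcal/mol, misses its barrier at B3LYP-D3(BJ)/def2-TZVP by 0.1 kcal/mol: within the allowance; without the median added the miss is 0.1 kcal/mol; this step is one of the 97 steps counted.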